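`[RhH:4]<-1(<-[C-:1]#[O+])(<-[CH:2](=[CH2:5]1)c1s/c(n(c1C)C)=N\S(=O)(=O)c1cc([N+](=O)[O-])ccc1)(<-[C-]#[O+])<-[P](C(C)(C)C)(C(C)(C)C)C(C)(C)C`

Next to Rh4 sit the hydride H4, the side-on alkene C2-C5 and the carbon C1 of a carbonyl ligand, and C2 carries a five-membered ring of sulfur, nitrogen and carbon atoms: `[RhH:4]<-1(<-[C-:1]#[O+])(<-[CH:2](=[CH2:5]1)c1s/c(n(c1C)C)=N\S(=O)(=O)c1cc([N+](=O)[O-])ccc1)(<-[C-]#[O+])<-[P](C(C)(C)C)(C(C)(C)C)C(C)(C)C>>[Rh:4](<-[P](C(C)(C)C)(C(C)(C)C)C(C)(C)C)([C@H:2](c1c(C)n(/c(=N/S(c2cccc(c2)[N+](=O)[O-])(=O)=O)s1)C)[CH3:5])(<-[C-:1]#[O+])<-[C-]#[O+]`. The ring carbon between sulfur and nitrogen holds an imine nitrogen, which leads on to a sulfonyl group and a nitrophenyl ring, while methyl groups sit on the ring nitrogen and on the neighbouring ring carbon. The ligands on Rh4 at the start include tri-tert-butylphosphine and two carbon monoxide ligands. What happens here is a hydride shift from rhodium to the end carbon of a bound alkene. By the drawing, C5-H4 forms, and Rh4-H4 and Rh4-C5 break. In the final form C2 stays on Rh4 as a secondary alkyl carbon, and C5 has become a methyl group. At the start the alkene lies across the line from Rh4 to H4, so its turn is part of the climb. The source of the geometries and energies is a neural network potential named OrbMol v2.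

A blind forecast came first, made from the drawing, the kind of step and a note on the starting form, with no number in view. It took the metal for saturated and reasoned that the alkene had to turn until C5 entered the plane of the Rh4-H4 bond, right beside the very large phosphine, and it folded the cost of that turn into the barrier. It judged hydride transfer to a rhodium-bound alkene to be an easy kind of step, and it reasoned that the carbonyls, as strong acceptors, drained the metal and left the alkene easy to polarise. The electron-rich ring on C2 seemed able to carry positive character there, which the forecaster took (probably mistakenly, since positive character usually builds on the carbon that receives the hydride) to favour delivery of hydrogen to C5 and leave the metal on C2. That branched position pressed the ring against the tert-butyl groups, however, and the forecaster added a little to the barrier for it. For the product it pictured an unsaturated secondary alkyl, perhaps with a weak contact from the new methyl group or the ring, and it weighed the new metal-carbon and carbon-hydrogen bonds against the lost coordination site and the crowding, settling on a step slightly downhill. It placed the saddle point early to central, with Rh4-H4 stretched only a little and C5-H4 still long.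

The calculation followed the step from the first minimum through the saddle point to the final form. OrbMol v2 approximates ωB97M-V/def2-TZVPD, and a small network taught at this level on similar steps corrected the electronic energies. Zero-point energy is missing from the electronic energies, and a hydrogen moves in this step. The measure is gas-phase electronic energy, from the first minimum. This step carries a 10.1 kcal/mol barrier and a barrier that comes to 13.7 kcal/mol for the way back. A single initial conformer stands behind the barrier. For the barrier the forecast was 12.0 kcal/mol, 1.9 kcal/mol too high. Counted from the start, the final form is 3.6 kcal/mol lower. For end minus start the guess stood at -2.0 kcal/mol, 1.6 kcal/mol too high.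

C5-H4 is 1.53 Å at the saddle point and 1.09 Å after the step. The guess for C5-H4 in the transition structure, 1.65 Å, lay 0.12 Å too long. Rh4-H4 moves from 1.54 Å before the step to 1.62 Å in the transition state. For Rh4-H4 in the transition state the forecast was 1.67 Å, 0.05 Å too long. Rh4-C5 comes to 2.26 Å at the transition state, and Rh4-C2 reads 2.20 Å in the transition state. C2-C5 runs from 1.39 Å through 1.43 Å in the transition state to 1.53 Å. At the transition state Rh4-C1 reads 1.99 Å; it is 1.93 Å before the step and 1.86 Å after the step. The angle Rh4-H4-C5 is 92° in the transition structure. Forms with the ligands rearranged were not computed. Only this one step of the cycle was computed.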